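The bonds to be made and broken can be read from the reaction as drawn, `C/[CH:7]=[N:3]\C[C@@H:5](C)[O:9]O>>C[C@@H:7]([N:3]1C[C@H:5]1C)[O:9]O`: C5-N3 and C7-O9 form, C5-O9 breaks, and C7-N3 drops to a single bond. In the reactant, C7 carries a methyl group and is doubly bonded to N3. N3 is joined through a methylene carbon to C5, and C5 bears a second methyl group and the hydroperoxide group, attached through O9. In the product, N3, the methylene carbon and C5 make up a three-membered ring, and the hydroperoxide group stands on C7, still attached through O9. That group has thus moved from C5 to C7. At the saddle point, C5, N3, C7 and O9 form a ring of four atoms. That saddle point and the minima on both sides were optimised at B3LYP-D3(BJ)/def2-SVP in the gas phase, and every other level in this account is a single point on those structures. Two questions stand open. How high is the barrier to this rearrangement at the level of the optimisation, and what is the reaction energy there? How far do these numbers differ when the structures stay fixed and the level changes? What follows is electronic energy at B3LYP-D3(BJ)/def2-SVP in the gas phase wherever nothing else is named, with each barrier counted from the minimum at the reactant end of the path. For the step from the reactant to the product, the calculation gives a barrier in electronic energy above the minimum at the reactant end of the path at B3LYP-D3(BJ)/def2-SVP in the gas phase that comes to 68.6 kcal/mol. The same path carries a 21.3 kcal/mol reaction energy in electronic energy between the minima at the two ends of the path at B3LYP-D3(BJ)/def2-SVP in the gas phase. A first single point on those structures yields a barrier in electronic energy above the minimum at the reactant end of the path at B3LYP/def2-SVP//B3LYP-D3(BJ)/def2-SVP in the gas phase that comes to 69.6 kcal/mol. Its counterpart for the two ends of the path is a 21.4 kcal/mol reaction energy in electronic energy between the minima at the two ends of the path at B3LYP/def2-SVP//B3LYP-D3(BJ)/def2-SVP in the gas phase. A second single point on the structures of the optimisation yields a barrier in electronic energy above the minimum at the reactant end of the path at M06-2X/def2-TZVP//B3LYP-D3(BJ)/def2-SVP in the gas phase that comes to 75.1 kcal/mol. For the two ends of the path, this second single point gives a 16.5 kcal/mol reaction energy in electronic energy between the minima at the two ends of the path at M06-2X/def2-TZVP//B3LYP-D3(BJ)/def2-SVP in the gas phase. What remains is the shift against the level of the optimisation. Going from B3LYP-D3(BJ)/def2-SVP to M06-2X/def2-TZVP//B3LYP-D3(BJ)/def2-SVP, in electronic energy in the gas phase, raises the barrier, counted from the minimum at the reactant end of the path, by 6.5 kcal/mol.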